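`COC(OC)c1cc[c:1](-[c:3]2[n:7][o:5][c:2](=O)[o:6]2)s1`

A: C1 is a thiophene carbon bonded to the ring sulfur, and it carries C3 of a five-membered ring. The other carbon next to sulfur bears a dimethyl acetal.

B: And that five-membered ring?

A: C3 is bonded to N7 and O6, N7 to O5, and O5 and O6 both to C2, which also carries a carbonyl oxygen. The step as drawn is `COC(OC)c1cc[c:1](-[c:3]2[n:7][o:5][c:2](=O)[o:6]2)s1>>COC(OC)c1cc[c:1]([N:7]=[C:3]=[O:6])s1.O=[C:2]=[O:5]`.

B: As drawn, from left to right, this step is a loss of carbon dioxide from a dioxazolone to an isocyanate (the Lossen type). What must change?

A: C1-N7 forms, while C1-C3, N7-O5 and C2-O6 break. Carbon dioxide leaves with C2 and O5, and O6 stays on C3 in the isocyanate.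

B: What would one expect from the structures alone?

A: The forecaster reasoned that N7-O5 was the weakest link, so the path should start there. The forecaster reasoned that carbon dioxide would leave first. The thienyl group should then swing from C3 to N7 once N7 had become electron poor.

B: Where would that put the saddle point, and how many stages would it give?

A: The forecaster expected a transition state near the midpoint of overall progress, with N7-O5 largely broken and the shift at C1 hardly begun. The forecaster expected two distinguishable stages: completion of carbon dioxide loss, then the aryl shift.

B: And the barrier?

A: The forecaster reasoned that a good migrating group and a concerted route would lower it.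

B: On to the calculation. What are its terms?

A: Unless something else is named, an energy here is an electronic energy at B3LYP-D3(BJ)/def2-SVP in the gas phase and a barrier is counted from the minimum at the reactant end of the path. For the changes in the bonds, the bond orders are of Wiberg's kind, in the IAO basis.

B: Where does the transition state lie?

A: The transition state is reached at 33% of the stretch of the path in which the bonds change. The blind forecast that the transition state would be central holds: early or late is judged here by the bond orders: on average the four forming and breaking bonds have come 44% of their way at the transition state (early under 40%, late over 60%), which makes it central; the place on the way, in per cent of the stretch, is a second measure.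

B: How high does the path climb there?

A: The calculation gives a 43.6 kcal/mol barrier above the minimum at the reactant end of the path, in electronic energy at ωB97M-V/def2-TZVP//B3LYP-D3(BJ)/def2-SVP in the gas phase. The path's own figure is a 40.1 kcal/mol barrier above the minimum at the reactant end of the path, in electronic energy at B3LYP-D3(BJ)/def2-SVP in the gas phase. The blind forecast of 28.0 kcal/mol for the barrier in electronic energy above the minimum at the reactant end of the path at B3LYP-D3(BJ)/def2-SVP in the gas phase turned out 12.1 kcal/mol too low.

B: Do the bonds change together or one after the other?

A: The blind forecast that N7-O5 would change before C1-C3 along the path holds: along the path C1-C3 lags behind N7-O5. In numbers, N7-O5 reaches half of its change at 26% of the stretch of the path in which the bonds change, and C1-C3 reaches half of its change at 64% of that stretch.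

B: And the shape of the path?

A: The blind forecast that the path would run in two stages does not hold: the path runs in one stage.

B: What do the bonds at N7 look like past the transition state?

A: On C1-N7 and N7-O5, at 50% of the stretch of the path in which the bonds change, the electronic energy at B3LYP-D3(BJ)/def2-SVP in the gas phase is 32.2 kcal/mol above the minimum at the reactant end of the path, with C1-N7 at 1.88 Å (bond order 0.46), C1-C3 at 1.53 Å (0.76), N7-O5 at 2.23 Å (0.07), C2-O6 at 2.26 Å (0.09).

B: And further on, at C1?

A: For C1-C3, at 100% of that stretch the energy is -14.9 kcal/mol, with C1-N7 at 1.43 Å (bond order 0.96), C1-C3 at 2.05 Å (0.08), N7-O5 at 2.74 Å (0.00), C2-O6 at 2.57 Å (0.01). The point at 100% of that stretch is not the path's end: its energy stands 28.6 kcal/mol above the minimum at the product end of the path. The step closes with a reaction energy that comes to -43.5 kcal/mol between the minima at the two ends of the path, in electronic energy at B3LYP-D3(BJ)/def2-SVP in the gas phase.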